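`CCC(=O)[N-:9][N+:3](C)=[CH2:5].CO[CH:6]=[CH2:1]>>CCC(=O)[N:9]1[N:3](C)[CH2:5][C@@H:6](OC)[CH2:1]1`

`CCC(=O)[N-:9][N+:3](C)=[CH2:5].C[Se][CH:6]=[CH2:1]>>CCC(=O)[N:9]1[N:3](C)[CH2:5][C@H:6]([Se]C)[CH2:1]1`

The two reactions drawn here belong to one class: read from left to right, each is a 1,3-dipolar cycloaddition of an azomethine imine to an alkene.

Constant across the methoxy member and the methylseleno member: the dipole. It is an open chain of C5, N3 and N9. C5 is a methylene end, double-bonded to N3, which carries a methyl group and the formal positive charge. N9 carries the formal negative charge and a propanoyl group, attached through its carbonyl carbon. The alkene keeps its skeleton too: C1 is a terminal methylene, double-bonded to C6, and C6 carries one hydrogen.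

Bond changes are the same for both members. C5-C6 forms and N9-C1 forms. N3-C5 drops to a single bond, and C6-C1 drops to a single bond. Nothing is drawn as breaking.

The one change is the group on C6: methoxy, attached through oxygen, in the methoxy member; methylseleno, attached through selenium, in the methylseleno member. It sits directly on a reacting atom, C6 being one end of the new C5-C6 bond.

Each product is a neutral five-membered ring of N9, N3, C5, C6 and C1. The two ring nitrogens are adjacent, N9 keeps the propanoyl group, N3 keeps the methyl group, and the varied group stays on C6.

A barrier means, for both members, the height above the separated molecules; gaps of 1.0 kcal/mol or less are left uncalled; one set of geometries, from the gas phase, serves both media; all barriers here are electronic energies from one level, B3LYP-D3(BJ)/def2-SVP. For the methoxy member the barrier in the gas phase is 11.2 kcal/mol, for the methylseleno member it is 5.8 kcal/mol: the two lie 5.4 kcal/mol apart, and the methylseleno member has the lower barrier. The methoxy member comes to a barrier of 12.0 kcal/mol in a conductor-like polarizable continuum model of toluene, the methylseleno member to one of 7.4 kcal/mol: the methylseleno member has the lower barrier, by 4.6 kcal/mol. The barriers move by +0.8 kcal/mol for the methoxy member and by +1.6 kcal/mol for the methylseleno member between the gas phase and the conductor-like model of toluene; with its sign, as the methylseleno member's barrier less the methoxy member's, the gap reads -5.4 kcal/mol and then -4.6 kcal/mol: a move of 0.8 kcal/mol. With 66 pairs of 96 reactions of this class counted, the median size of a barrier's move is 2.2 kcal/mol, that of a gap's move 0.4 kcal/mol; 0.7 kcal/mol or less is the move of eight gaps in ten; counted over the 42 pairs whose gap is called in the gas phase: the same order in the conductor-like model of toluene in 42, the other order in none, too close to call in none; this pair is among those counted. When a further pair of the class is taken up, the gap in the conductor-like model of toluene is usually found within 0.7 kcal/mol of the gap in the gas phase; a single barrier is another matter: its median move, 2.2 kcal/mol, is at least twice the gap's, 0.4 kcal/mol; the 0.7 kcal/mol comes from the spread of the gaps' moves and says nothing of the error of the continuum model. This pair's own move of the gap, 0.8 kcal/mol, lies beyond the 0.7 kcal/mol that covers eight cases of ten; and the order stands: the lower barrier is the methylseleno member's in the gas phase and in the conductor-like model of toluene.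

How often such an estimate holds was counted on some computed cases of the class; for further cases it may hold less often.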